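How far apart do two calculations put the barrier of this step, and what should I allow for on a next step of its kind?

Begin with what sits at the reacting atoms in `[CH:7]#[N+:5][S-:3].CC[C:1](C(C)(C)C)=[O:8]>>CC[C@@:1]1(C(C)(C)C)[CH:7]=[N:5][S:3][O:8]1`. C1 is the carbonyl carbon of a ketone, and it bears an ethyl group and a tert-butyl group beside its double bond to O8. The other partner is an unbranched chain of three heavy atoms: C7 bears one hydrogen, N5 in the middle carries the formal positive charge, and S3 at the other end carries the formal negative charge.

As drawn, from left to right, this step is a 1,3-dipolar cycloaddition of a nitrile sulfide to a carbonyl group.

This way round is one of two ways in which these two partners could add; calculation alone does not settle which way such partners take in an experiment.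

The new bond C7-C1 joins the carbon end of the nitrile sulfide to the carbonyl carbon, and the new bond S3-O8 joins its sulfur end to the carbonyl oxygen. C1-O8 drops to a single bond. C7-N5, drawn triple in the reactant, is drawn double in the product. The product holds a five-membered ring with no formal charges, and C1 is now a stereocentre bearing the ethyl group, the tert-butyl group, C7 and O8.

Barriers from the separated molecules, in electronic energy, in the gas phase, on geometries optimised at B3LYP-D3(BJ)/def2-SVP.

At B3LYP-D3(BJ)/def2-SVP this step's barrier is 15.8 kcal/mol, at B3LYP-D3(BJ)/def2-TZVP 18.7 kcal/mol: a move by +2.9 kcal/mol.

Of its class 52 steps are computed alike: for them that move has a median of +3.3 kcal/mol, and eight of ten lie between +2.4 kcal/mol and +4.2 kcal/mol: this step lies inside that span.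

Take what B3LYP-D3(BJ)/def2-SVP gives for the barrier of a next step computed alike, add the class's median, and the result estimates the B3LYP-D3(BJ)/def2-TZVP barrier within an allowance of 0.9 kcal/mol: the sum lay that near in eight of ten or more of the steps counted.

Before anything is added, this step's two barriers stand 2.9 kcal/mol apart; the median puts the sum at 19.1 kcal/mol, a distance of 0.4 kcal/mol: within the allowance.

This step does not belong to the 52 steps counted.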